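`C[C:8]#[N+:1][O-:4].O=C1C=CC(=O)[CH:2]=[C:7]1F`

Let us start with the bonds. C8-C7 forms and O4-C2 forms; those are the two new bonds. C8-N1 drops to a double bond, and C7-C2 drops to a single bond. On the board we have the small linear partner `C[C:8]#[N+:1][O-:4]`, with its methyl group on C8, a formal positive charge on N1 and a formal negative charge on O4. Beside it stands the six-membered ring `O=C1C=CC(=O)[CH:2]=[C:7]1F`, which carries two carbonyl groups, a fluorine on C7 and a hydrogen on C2. We draw the three atoms C8, N1 and O4 across the C7-C2 double bond and arrive at `C[C:8]1=[N:1][O:4][C@H:2]2C(=O)C=CC(=O)[C@@:7]12F`, where a new five-membered ring shares the C7-C2 edge with the old six-membered one. C7 keeps its fluorine and C2 keeps its hydrogen, and both are now stereocentres.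

At the saddle point the reacting atoms C8, N1, O4, C2 and C7 form a ring of five atoms. The structures we are talking about, that saddle point and the minima on either side of it, were optimised at B3LYP-D3(BJ)/def2-SVP; every other level we consult only evaluates the energy on those structures.

What do we want to know? How high is the barrier at the level that gave the geometries? What do the other two levels make of the same structures? And what does each say about the reaction energy?

One convention before any number goes on the board: unless something else is named, an energy here is an electronic energy at B3LYP-D3(BJ)/def2-SVP in the gas phase, and a barrier is counted from the separated molecules.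

Now the climb, level by level: keeping the structures of the saddle point and of the minima on both sides as B3LYP-D3(BJ)/def2-SVP gave them, the barrier in electronic energy above the separated molecules in the gas phase is 7.5 kcal/mol at B3LYP-D3(BJ)/def2-SVP, 7.1 kcal/mol at PBE0-D3(BJ)/def2-SVP and 11.3 kcal/mol at ωB97X-D/def2-SVP.

Next, the energy of the whole step. At the geometries' own level we write down a -30.7 kcal/mol reaction energy in electronic energy between the separate, relaxed molecules of the two sides at B3LYP-D3(BJ)/def2-SVP in the gas phase. The second level in our order gives a -36.4 kcal/mol reaction energy in electronic energy between the separate, relaxed molecules of the two sides at PBE0-D3(BJ)/def2-SVP//B3LYP-D3(BJ)/def2-SVP in the gas phase. The third yields a -36.7 kcal/mol reaction energy in electronic energy between the separate, relaxed molecules of the two sides at ωB97X-D/def2-SVP//B3LYP-D3(BJ)/def2-SVP in the gas phase.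

That leaves the differences in the barrier, in the same order of levels. For the second level, set against B3LYP-D3(BJ)/def2-SVP, PBE0-D3(BJ)/def2-SVP//B3LYP-D3(BJ)/def2-SVP moves the barrier, counted from the separated molecules, by 0.4 kcal/mol, which counts as about the same, both in electronic energy in the gas phase. For the third, set against B3LYP-D3(BJ)/def2-SVP, ωB97X-D/def2-SVP//B3LYP-D3(BJ)/def2-SVP raises the barrier, counted from the separated molecules, by 3.8 kcal/mol, both in electronic energy in the gas phase.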